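Start with what the forecaster could see: the drawn structures, the list of bonds that change, the level and the medium. What it could not see was any number from the calculation. You can take the same seat, so look at the reactant, `c1cc([C:3]2=[CH:9][CH2:5]O[CH2:7]2)ccn1`. It has a five-membered ring with one oxygen. That oxygen is joined to C5 and C7, the two saturated ring carbons, and they carry H5 and H7. C3 and C9 share the ring double bond, and C3 also bears a pyridine ring. On the other side of the arrow stand `c1cc(-c2ccoc2)ccn1` and a hydrogen molecule.

As drawn, from left to right, this step is a loss of dihydrogen from a five-membered ring (a 1,4-elimination across the ring).

Which bonds have to change? C5-H5 breaks, H7-C7 breaks and H7-H5 forms. Inside the ring, C7-C3 and C9-C5 gain double-bond character, and C3-C9 drops to a single bond.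

How would you reason from that alone? The forecaster reasoned that the step would be intrinsically demanding. It thought two strong carbon-hydrogen bonds would have to be largely broken before the hydrogen-hydrogen bond and the stabilization of the new ring were realized, and it mistook the hydrogen-hydrogen bond for the weaker kind, though that bond is stronger than either of these allylic carbon-hydrogen bonds. It reasoned that the two hydrogens would have to come within bonding distance across the ring. The forecaster judged that the driving force would be moderate. It expected the ring oxygen to help by weakening the adjacent carbon-hydrogen bonds, and it thought the pyridine ring on C3 should lower the barrier only slightly. The forecaster inferred a figure for the barrier from these points.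

The forecaster pictured both carbon-hydrogen bonds stretched at the transition state, and it pictured the new hydrogen-hydrogen bond as already short. It guessed a length for H7-H5 and another for H7-C7. It concluded that well-advanced formation and partial breaking would balance, and that the transition state would be central.

Now turn to the calculation. Before any figure, fix the terms: the level is PBE0-D3(BJ)/def2-SVP//B3LYP-D3(BJ)/def2-SVP in the gas phase and the energies are given in electronic energy, unless something else is named; a barrier is counted from the minimum at the reactant end of the path. How high is the climb? For this ring the calculation gives a barrier of 50.2 kcal/mol in electronic energy above the minimum at the reactant end of the path at PBE0-D3(BJ)/def2-SVP//B3LYP-D3(BJ)/def2-SVP in the gas phase. The blind forecast of 48.0 kcal/mol for the barrier in electronic energy above the minimum at the reactant end of the path at PBE0-D3(BJ)/def2-SVP//B3LYP-D3(BJ)/def2-SVP in the gas phase lies 2.2 kcal/mol under the calculated value. Next comes a reaction energy in electronic energy between the minima at the two ends of the path at PBE0-D3(BJ)/def2-SVP//B3LYP-D3(BJ)/def2-SVP in the gas phase that comes to 15.4 kcal/mol. In electronic energy at this level the step is uphill, and so falls short of the moderate driving force that the forecaster expected.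

What do you find at the top of the climb? The optimised saddle point has a single imaginary frequency of 1589i cm-1. Of the stretching of the three forming and breaking bonds in the imaginary mode, H7-H5 makes up 52%, and of the stretching of the three forming and breaking bonds in the imaginary mode, H7-C7 makes up 24%. Of the stretching of the three forming and breaking bonds in the imaginary mode, C5-H5 makes up 24%.

Take the hydrogen pair next. The path ends with an H7-H5 distance of 0.76 Å at the product end of the path. The saddle point itself has an H7-H5 distance of 1.06 Å at the transition state. The forecast of 1.00 Å for H7-H5 is 0.06 Å shorter than the calculated value and counts as a hit.

And the bonds that break? On the side of C7 the path opens with an H7-C7 distance of 1.11 Å at the reactant end of the path and reaches an H7-C7 distance of 1.50 Å at the transition state. The forecast of 1.45 Å for H7-C7 is 0.05 Å shorter than the calculated value and counts as a hit. On the side of C5 you read a C5-H5 distance of 1.11 Å at the reactant end of the path, and then a C5-H5 distance of 1.52 Å at the transition state.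

How far has each bond come? You need one more convention here: the bond orders are of Wiberg's kind, in the IAO basis and the charges are IAO charges, at B3LYP-D3(BJ)/def2-SVP. The bond order of H7-C7 at the transition state, 0.47, and that of C5-H5, 0.45, are about the same, and the new bond stands at a bond order of 0.42 for H7-H5 at the transition state. Inside the ring the computed structure has a bond order of 1.20 for C7-C3, a bond order of 1.26 for C9-C5 and a bond order of 1.55 for C3-C9.

What happens to the two departing hydrogens in terms of charge? H7 starts with a charge of 0.12 e on H7 at the reactant end of the path and arrives at a charge of 0.01 e on H7 at the transition state. Its partner starts with a charge of 0.13 e on H5 at the reactant end of the path and arrives at a charge of 0.00 e on H5 at the transition state.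

And the timing? Along the path the bonds change in one stage, and along the path C5-H5 and H7-C7 change together. The step has a synchronicity of 0.94 at the transition state. H7-C7 has covered 50% of the way to its product bond order at the transition state, and C5-H5 has covered 51% of the way to its product bond order. H7-H5 has covered 42% of the way to its product bond order. The three forming and breaking bonds have made 48% of their change in bond order on average. The blind forecast that the transition state would be central holds: the transition state is central.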